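When I look at a new ring-forming step, I want to know what hangs on the reacting atoms before I look at any energy. The ethyl member is drawn as `CC[C:1]#[N+:8][S-:4].CCS(=O)(=O)[C:7]#[N:9]>>CCS(=O)(=O)[c:7]1[s:4][n:8][c:1](CC)[n:9]1`. In `CC[C:1]#[N+:8][S-:4]`, C1 is tied to N8 by a carbon-nitrogen triple bond, and N8 carries S4. The formal positive charge is on N8, the formal negative charge on S4, and the ethyl group sits directly on C1. In the partner, `CCS(=O)(=O)[C:7]#[N:9]`, C7 and N9 make up a cyano group, and C7 is joined to a sulfonyl group that has an ethyl chain of its own.

Two bonds form: C1-N9 and S4-C7. The product, `CC[c:1]1[n:8][s:4][c:7](S(=O)(=O)CC)[n:9]1`, carries a five-membered ring with one sulfur, two nitrogens and two carbons. Every atom of the new ring comes from the reacting ends: S4, N8 and C1 from one molecule, N9 and C7 from the other.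

The sulfonyl partner is the same in all four members. Only the group on C1 changes, and it is joined there through a carbon-carbon bond each time. In the ethyl member, a methylene on C1 ends in a plain methyl. In `COC[C:1]#[N+:8][S-:4]`, the methylene on C1 bears the oxygen of a methoxy group. In `COC(=O)C[C:1]#[N+:8][S-:4]`, the methylene on C1 bears an ester carbon, which stands between it and the oxygens. In `[S-:4][N+:8]#[C:1]C1OCCO1`, the atom on C1 is a ring carbon with a hydrogen and two oxygens on it. Three members therefore share a methylene on C1, and the 1,3-dioxolan-2-yl member stands apart as drawn. Oxygen sits directly on the atom next to C1 in two members, methoxymethyl and 1,3-dioxolan-2-yl, and the ethyl group has none at all.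

How high is the step for each of these groups, and what changes along with it? One note on the numbers: here the level is ωB97M-V/def2-TZVP//B3LYP-D3(BJ)/def2-SVP in the gas phase, energies are told in electronic energy and a barrier is measured from the separated molecules, save where something else is named. The four members line up in rising order of the barrier in electronic energy above the separated molecules at ωB97M-V/def2-TZVP//B3LYP-D3(BJ)/def2-SVP in the gas phase: the (methoxycarbonyl)methyl member, -2.3 kcal/mol, and the 1,3-dioxolan-2-yl member, -2.3 kcal/mol, and the ethyl member, -1.9 kcal/mol, and the methoxymethyl member, -1.5 kcal/mol, about the same. Their spread comes to a range of 0.8 kcal/mol between the lowest and the highest value of the barrier in electronic energy above the separated molecules at ωB97M-V/def2-TZVP//B3LYP-D3(BJ)/def2-SVP in the gas phase in the series. Beside it stands a range of 1.5 kcal/mol between the lowest and the highest value of the barrier in electronic energy above the separated molecules at B3LYP-D3(BJ)/def2-SVP in the gas phase in the series.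

Now the reaction energy: how much comes out when the ring closes? Here the members stand in rising order of the reaction energy in electronic energy between the separate, relaxed molecules of the two sides at ωB97M-V/def2-TZVP//B3LYP-D3(BJ)/def2-SVP in the gas phase: the (methoxycarbonyl)methyl member, -69.1 kcal/mol, and the 1,3-dioxolan-2-yl member, -68.6 kcal/mol, about the same; the methoxymethyl member, -66.6 kcal/mol; the ethyl member, -65.4 kcal/mol.

How far have the new bonds come at the transition state? By bond order is meant the Wiberg bond order in the IAO basis, by charge the IAO charge, at B3LYP-D3(BJ)/def2-SVP. The transition state is early in all four members. On average the two forming bonds stand at 17% of their change in bond order at the transition state of the ethyl member, and on average the two forming bonds stand at 18% of their change in bond order at the transition state of the methoxymethyl member. On average the two forming bonds stand at 18% of their change in bond order at the transition state of the (methoxycarbonyl)methyl member, and on average the two forming bonds stand at 17% of their change in bond order at the transition state of the 1,3-dioxolan-2-yl member.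

How evenly do the two new bonds change? The calculation puts a synchronicity of 0.66 at the transition state of the ethyl member next to a synchronicity of 0.70 at the transition state of the methoxymethyl member. For the other two groups we have a synchronicity of 0.68 at the transition state of the (methoxycarbonyl)methyl member and a synchronicity of 0.67 at the transition state of the 1,3-dioxolan-2-yl member.

One quantity remains, the charge on the atoms of the molecule that carries the group. Start with the carbon that bears it: in rising order of the charge on C1 at the transition state: the 1,3-dioxolan-2-yl member, 0.15 e; the methoxymethyl member, 0.18 e; the (methoxycarbonyl)methyl member, 0.21 e, and the ethyl member, 0.21 e, about the same. S4 is the other atom of that molecule that takes a new bond. There we find 0.08 e on S4 at the transition state of the ethyl member and 0.08 e on S4 at the transition state of the (methoxycarbonyl)methyl member, then 0.10 e on S4 at the transition state of the methoxymethyl member and 0.11 e on S4 at the transition state of the 1,3-dioxolan-2-yl member.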